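`C[S:9][O:1][C@H:5](C1CC1)[C:2]#[CH:3]`

Which atoms make up the ring in which the bonds change? At the saddle point the reacting atoms form a ring of five atoms: S9, O1, C5, C2 and C3. The step that passes through it is `C[S:9][O:1][C@H:5](C1CC1)[C:2]#[CH:3]>>C[S@:9]([CH:3]=[C:2]=[CH:5]C1CC1)=[O:1]`.

What does each side hold? On the left, S9 carries a methyl group and O1, O1 stands on C5, and C5 carries a cyclopropyl group and the triple bond C2-C3. On the right, O1 stands on S9 alone, S9 is bonded to C3, and C3, C2 and C5 form a chain of two adjacent double bonds. So in the same step, C3-S9 forms and C5-O1 breaks. O1-S9 rises to a double bond, and C2-C5 rises to a double bond.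

As drawn, from left to right, this step is a [2,3]-sigmatropic rearrangement of a propargylic sulfenate to an allenyl sulfoxide.

Where do the structures come from? The saddle point and the minima on both sides were optimised at B3LYP-D3(BJ)/def2-SVP, and every other level named below is a single point on those geometries. That leaves two open questions. What does each of the other levels do to the barrier, and on which side of zero does the reaction energy come out? Here the level is B3LYP-D3(BJ)/def2-SVP in the gas phase, energies are told in electronic energy and a barrier is measured from the reactant at its lowest located minimum, save where something else is named.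

What does another basis set do within the same functional? Set against B3LYP-D3(BJ)/def2-SVP, B3LYP-D3(BJ)/6-31G(d)//B3LYP-D3(BJ)/def2-SVP lowers the barrier, counted from the reactant at its lowest located minimum, by 1.5 kcal/mol; both barriers are in electronic energy in the gas phase.

And a second functional, taken on two basis sets? Set against B3LYP-D3(BJ)/def2-SVP, M06-2X/6-311+G(d,p)//B3LYP-D3(BJ)/def2-SVP raises the barrier, counted from the reactant at its lowest located minimum, by 6.9 kcal/mol; both barriers are in electronic energy in the gas phase. On the other basis set, set against B3LYP-D3(BJ)/def2-SVP, M06-2X/6-31G(d)//B3LYP-D3(BJ)/def2-SVP raises the barrier, counted from the reactant at its lowest located minimum, by 7.5 kcal/mol; both barriers are in electronic energy in the gas phase.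

Two further functionals remain, each on the basis set of the geometry. For the one, set against B3LYP-D3(BJ)/def2-SVP, PBE0-D3(BJ)/def2-SVP//B3LYP-D3(BJ)/def2-SVP raises the barrier, counted from the reactant at its lowest located minimum, by 1.3 kcal/mol; both barriers are in electronic energy in the gas phase. For the other, set against B3LYP-D3(BJ)/def2-SVP, ωB97X-D/def2-SVP//B3LYP-D3(BJ)/def2-SVP raises the barrier, counted from the reactant at its lowest located minimum, by 6.9 kcal/mol; both barriers are in electronic energy in the gas phase.

How high, then, is the barrier at each level? The barrier in electronic energy above the reactant at its lowest located minimum in the gas phase, always with the saddle point and the minima on both sides as optimised at B3LYP-D3(BJ)/def2-SVP, comes to 20.4 kcal/mol at B3LYP-D3(BJ)/def2-SVP, 18.9 kcal/mol at B3LYP-D3(BJ)/6-31G(d), 27.3 kcal/mol at M06-2X/6-311+G(d,p), 27.9 kcal/mol at M06-2X/6-31G(d), 21.7 kcal/mol at PBE0-D3(BJ)/def2-SVP and 27.3 kcal/mol at ωB97X-D/def2-SVP.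

Now the product against the reactant, in the same order of levels. The step starts from a reaction energy that comes to 2.7 kcal/mol in electronic energy between the reactant and the product, each at its lowest located minimum at B3LYP-D3(BJ)/def2-SVP in the gas phase. With the same functional on the other basis set, the calculation arrives at a reaction energy that comes to -0.7 kcal/mol in electronic energy between the reactant and the product, each at its lowest located minimum at B3LYP-D3(BJ)/6-31G(d)//B3LYP-D3(BJ)/def2-SVP in the gas phase. The second functional brings a reaction energy that comes to 7.0 kcal/mol in electronic energy between the reactant and the product, each at its lowest located minimum at M06-2X/6-311+G(d,p)//B3LYP-D3(BJ)/def2-SVP in the gas phase. On its other basis set stands a reaction energy that comes to 6.7 kcal/mol in electronic energy between the reactant and the product, each at its lowest located minimum at M06-2X/6-31G(d)//B3LYP-D3(BJ)/def2-SVP in the gas phase. The third functional brings a reaction energy that comes to 1.5 kcal/mol in electronic energy between the reactant and the product, each at its lowest located minimum at PBE0-D3(BJ)/def2-SVP//B3LYP-D3(BJ)/def2-SVP in the gas phase. The fourth closes the series with a reaction energy that comes to 5.5 kcal/mol in electronic energy between the reactant and the product, each at its lowest located minimum at ωB97X-D/def2-SVP//B3LYP-D3(BJ)/def2-SVP in the gas phase. Outside that comparison, ωB97M-V/def2-TZVP, which benchmarks usually find more accurate, gives this step a barrier of 22.7 kcal/mol and a reaction energy of -4.2 kcal/mol on the same geometries. In electronic energy the step is therefore downhill, not uphill.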